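`[CH2:2]=[N+:7]=[N-:6].COC(=O)C[C:8]#[CH:3]`

The ring in which the bonds change has five atoms: C2, N7 and N6 from the diazo compound, C3 and C8 from the alkyne. For the hydrogen member the reaction is drawn as `[CH2:2]=[N+:7]=[N-:6].COC(=O)C[C:8]#[CH:3]>>COC(=O)C[C:8]1=[CH:3][N:6]=[N:7][CH2:2]1`. N6 is the terminal nitrogen, bonded only to N7, and C2 stands at the other end of that chain. Two bonds form, C2-C8 and N6-C3. C2-N7 drops to a single bond. C8-C3, drawn triple in the alkyne, is drawn double in the product, where C8 keeps the side chain with the ester group.

What is changed, and where does it sit? In the second member, `[N-:6]=[N+:7]=[CH:2]c1ccccc1` meets the same alkyne, `C#CCC(=O)OC`. A phenyl group has replaced one of the two hydrogens on C2. C2 is itself an atom that gains a bond in this step, and the group is attached directly to it.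

This raises three questions. What does the phenyl group do to the barrier? How do the two new bonds stand at each transition state? What happens at the carbon that carries the group?

The barrier comes first. Energies are given in electronic energy at ωB97M-V/def2-TZVP//B3LYP-D3(BJ)/def2-SVP in the gas phase and a barrier is counted from the separated molecules, unless something else is named. In the calculation, going from the hydrogen member to the phenyl member lowers the barrier in electronic energy above the separated molecules at ωB97M-V/def2-TZVP//B3LYP-D3(BJ)/def2-SVP in the gas phase by 2.7 kcal/mol, from 16.2 kcal/mol to 13.5 kcal/mol.

Now the two transition states, each with its ring of five reacting atoms. By bond order is meant the Wiberg bond order in the IAO basis, by charge the IAO charge, at B3LYP-D3(BJ)/def2-SVP. Where on the path do they stand? Here, the transition state is early in both members.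

The bond to ask about next is C2-C8, at the carbon that was changed, with N6-C3 beside it. For the phenyl member, C2-C8 and N6-C3 are about equally far along at the transition state of the phenyl member. Across the pair, the two members are about the same in the mean share of their change in bond order that the two forming bonds have made, the charge on N6, the charge on C8 and the charge on C3, all at the transition state.

That leaves the carbon with the group on it. The computed charges separate the two members at this atom: the charge on C2 at the transition state of the phenyl member, -0.13 e, is more positive than that at the transition state of the hydrogen member, -0.30 e.

How evenly do the two new bonds change in each member? On this measure, the synchronicity at the transition state of the phenyl member, 0.95, is larger than that at the transition state of the hydrogen member, 0.85.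

Where does the step end? The hydrogen member closes to `COC(=O)CC1=CN=NC1`, the phenyl member to `COC(=O)CC1=CN=N[C@H]1c1ccccc1`. Comparing the two sides of each reaction, the reaction energy in electronic energy between the separate, relaxed molecules of the two sides at ωB97M-V/def2-TZVP//B3LYP-D3(BJ)/def2-SVP in the gas phase for the hydrogen member, -58.3 kcal/mol, is lower than that for the phenyl member, -56.4 kcal/mol.

And the two barriers at the level that produced the geometries? The barrier in electronic energy above the separated molecules at B3LYP-D3(BJ)/def2-SVP in the gas phase for the phenyl member, 8.8 kcal/mol, is lower than that for the hydrogen member, 12.1 kcal/mol.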